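A: Look at the drawing: `C[S:1][O:9][C@@H:7](C)[C:3]#[C:6]C1CC1>>C[S@:1](=[O:9])[C:6](C1CC1)=[C:3]=[CH:7]C`. C6 carries a cyclopropyl group, C7 carries a methyl group and a hydrogen, and S1, bound to O9, has a methyl group of its own.

B: Which bonds change?

A: C6-S1 forms and C7-O9 breaks. C6-C3 is drawn triple on the left and double on the right, while C3-C7 and O9-S1 each gain double-bond character. S1, O9, C7, C3 and C6 form a ring of five atoms at the transition state.

A: As drawn, from left to right, this step is a [2,3]-sigmatropic rearrangement of a propargylic sulfenate to an allenyl sulfoxide.

B: Going by the structures alone, what would one expect for the climb?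

A: The forecaster reasoned that the lone pair on sulfur would reach C6 easily. It expected the alkyne to bend somewhat and C7 to release oxygen readily. The forecaster thought the methyl group on C7 would weaken the breaking bond, and it judged that the cyclopropyl group on C6 would neither help nor hinder much. From these points the forecaster inferred a value for the barrier.

B: And for the step as a whole?

A: The forecaster reasoned that the strong new sulfur-oxygen double bond would more than repay the lost single bond and the change from alkyne to allene. It expected the step to run downhill.

B: Now the calculation.

A: For the numbers, here the level is ωB97M-V/def2-TZVP//B3LYP-D3(BJ)/def2-SVP in the gas phase, energies are told in electronic energy and a barrier is measured from the reactant at its lowest located minimum, save where something else is named. The calculation arrives at a 22.7 kcal/mol barrier at ωB97M-V/def2-TZVP//B3LYP-D3(BJ)/def2-SVP in the gas phase, in electronic energy, above the reactant at its lowest located minimum. The blind forecast of 22.0 kcal/mol for the barrier in electronic energy above the reactant at its lowest located minimum at ωB97M-V/def2-TZVP//B3LYP-D3(BJ)/def2-SVP in the gas phase was 0.7 kcal/mol too low, which counts as a hit.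

B: Add zero-point energy?

A: That gives a 21.3 kcal/mol barrier at ωB97M-V/def2-TZVP//B3LYP-D3(BJ)/def2-SVP in the gas phase, in electronic energy with zero-point energy, above the reactant at its lowest located minimum.

B: Enthalpy?

A: Here we have a 20.9 kcal/mol barrier at ωB97M-V/def2-TZVP//B3LYP-D3(BJ)/def2-SVP in the gas phase, in enthalpy, above the reactant at its lowest located minimum.

B: Free energy?

A: The harmonic treatment yields a 22.9 kcal/mol barrier at ωB97M-V/def2-TZVP//B3LYP-D3(BJ)/def2-SVP in the gas phase, in free energy (harmonic, 1 atm), above the reactant at its lowest located minimum.

B: What does the treatment of low modes after Grimme do?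

A: It places each vibration's entropy between that of a harmonic oscillator and that of a free rotor, the softer the vibration the closer to the rotor, while zero-point energy and enthalpy stay harmonic. With it the calculation reports a 22.0 kcal/mol barrier at ωB97M-V/def2-TZVP//B3LYP-D3(BJ)/def2-SVP in the gas phase, in free energy (low modes after Grimme, 1 atm), above the reactant at its lowest located minimum.

B: And the standard state?

A: The two treatments then show a 22.9 kcal/mol barrier at ωB97M-V/def2-TZVP//B3LYP-D3(BJ)/def2-SVP in the gas phase, in free energy (harmonic, 1 M), above the reactant at its lowest located minimum and a 22.0 kcal/mol barrier at ωB97M-V/def2-TZVP//B3LYP-D3(BJ)/def2-SVP in the gas phase, in free energy (low modes after Grimme, 1 M), above the reactant at its lowest located minimum.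

B: What do other levels give?

A: On the geometries optimised at B3LYP-D3(BJ)/def2-SVP, the saddle point's and those of the minima on both sides, the barrier in electronic energy above the reactant at its lowest located minimum in the gas phase comes to 20.9 kcal/mol at B3LYP-D3(BJ)/def2-SVP, 22.9 kcal/mol at B3LYP/6-31G(d), 22.1 kcal/mol at PBE0-D3(BJ)/def2-SVP, 25.5 kcal/mol at ωB97X-D/6-311+G(d,p) and 22.7 kcal/mol at ωB97M-V/def2-TZVP.

B: Set against the geometry's own level?

A: From B3LYP-D3(BJ)/def2-SVP to B3LYP/6-31G(d)//B3LYP-D3(BJ)/def2-SVP the barrier, counted from the reactant at its lowest located minimum, rises by 2.0 kcal/mol; both barriers are in electronic energy in the gas phase. Next, from B3LYP-D3(BJ)/def2-SVP to PBE0-D3(BJ)/def2-SVP//B3LYP-D3(BJ)/def2-SVP the barrier, counted from the reactant at its lowest located minimum, rises by 1.2 kcal/mol; both barriers are in electronic energy in the gas phase. Then, from B3LYP-D3(BJ)/def2-SVP to ωB97X-D/6-311+G(d,p)//B3LYP-D3(BJ)/def2-SVP the barrier, counted from the reactant at its lowest located minimum, rises by 4.6 kcal/mol; both barriers are in electronic energy in the gas phase.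

B: Where does the step lead?

A: The step ends on a -1.2 kcal/mol reaction energy at ωB97M-V/def2-TZVP//B3LYP-D3(BJ)/def2-SVP in the gas phase, in electronic energy, between the minima at the two ends of the path. A second count gives a -1.3 kcal/mol reaction energy at ωB97M-V/def2-TZVP//B3LYP-D3(BJ)/def2-SVP in the gas phase, in electronic energy, between the reactant and the product, each at its lowest located minimum. The optimising level shows an 8.1 kcal/mol reaction energy at B3LYP-D3(BJ)/def2-SVP in the gas phase, in electronic energy, between the minima at the two ends of the path. The blind forecast of -17.0 kcal/mol for the reaction energy in electronic energy between the reactant and the product, each at its lowest located minimum at ωB97M-V/def2-TZVP//B3LYP-D3(BJ)/def2-SVP in the gas phase was 15.7 kcal/mol too low.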